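Student: How high is the barrier of this step, if one saddle point can be quoted as several numbers?

Tutor: Begin with the ring of five reacting atoms at the transition state of this reaction: `C/[N:8]=[N+:9](\C)[N-:4]C(=O)C(F)(F)F.N#CC[C:1]#[CH:2]>>C[N:8]1[N:9](C)[N:4](C(=O)C(F)(F)F)[C:1](CC#N)=[CH:2]1`. N8, N9 and N4 come from `C/[N:8]=[N+:9](\C)[N-:4]C(=O)C(F)(F)F`; C1 and C2 come from `[CH:2]#[C:1]CC#N`. As drawn, from left to right, this step is a 1,3-dipolar cycloaddition of an azimine to an alkyne. Two bonds form, N8-C2 and N4-C1, and they close the ring. N8-N9 drops to a single bond, and C1-C2 drops from a triple to a double bond.

Now the open questions. How far above the separated molecules does the saddle point stand? How does that figure move from one kind of energy to the next? And where does the step end?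

Let us fix the terms: energies are given in electronic energy at ωB97M-V/def2-TZVP//B3LYP-D3(BJ)/def2-SVP in the gas phase, unless something else is named, and a barrier is counted from the separated molecules. The bare saddle point comes out with a barrier of 8.7 kcal/mol in electronic energy above the separated molecules at ωB97M-V/def2-TZVP//B3LYP-D3(BJ)/def2-SVP in the gas phase.

Now let the vibrations in, starting with their zero point. That rung of the ladder brings a barrier of 9.8 kcal/mol in electronic energy with zero-point energy above the separated molecules at ωB97M-V/def2-TZVP//B3LYP-D3(BJ)/def2-SVP in the gas phase. On the following rung the thermal terms enter, and the saddle point shows a barrier of 9.3 kcal/mol in enthalpy above the separated molecules at ωB97M-V/def2-TZVP//B3LYP-D3(BJ)/def2-SVP in the gas phase.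

What happens at the free energy? Its first form gives a barrier of 23.5 kcal/mol in free energy (harmonic, 1 atm) above the separated molecules at ωB97M-V/def2-TZVP//B3LYP-D3(BJ)/def2-SVP in the gas phase. Seen as a shift, going from electronic energy to free energy (harmonic, 1 atm) at B3LYP-D3(BJ)/def2-SVP in the gas phase raises the barrier, counted from the separated molecules, by 14.8 kcal/mol. And how are the low modes handled? A separate treatment of them yields a barrier of 24.0 kcal/mol in free energy (low modes after Grimme, 1 atm) above the separated molecules at ωB97M-V/def2-TZVP//B3LYP-D3(BJ)/def2-SVP in the gas phase.

One choice remains, the reference state. A standard state is the reference to which a free energy refers: for dissolved molecules, a fixed concentration of each species, where a gas calculation starts from a fixed pressure. The same two treatments, on that reference, give a barrier of 21.6 kcal/mol in free energy (harmonic, 1 M) above the separated molecules at ωB97M-V/def2-TZVP//B3LYP-D3(BJ)/def2-SVP in the gas phase and a barrier of 22.1 kcal/mol in free energy (low modes after Grimme, 1 M) above the separated molecules at ωB97M-V/def2-TZVP//B3LYP-D3(BJ)/def2-SVP in the gas phase.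

Where does the step lead? It leads to `CN1C=C(CC#N)N(C(=O)C(F)(F)F)N1C`. The step ends with a reaction energy in electronic energy between the minima at the two ends of the path at B3LYP-D3(BJ)/def2-SVP in the gas phase that comes to -48.9 kcal/mol. It also ends with a reaction energy in electronic energy between the minima at the two ends of the path at ωB97M-V/def2-TZVP//B3LYP-D3(BJ)/def2-SVP in the gas phase that comes to -48.3 kcal/mol.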